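`Brc1ccc([C@H:8]([O:3][CH:2]=[CH2:1])[CH:7]=[CH2:6])cc1`

The ring in which the bonds change has six atoms, C1, C2, O3, C8, C7 and C6, and at the transition state it has the chair shape. As drawn, the starting material `Brc1ccc([C@H:8]([O:3][CH:2]=[CH2:1])[CH:7]=[CH2:6])cc1` is that ring opened at one point: a chain running from the methylene end C1 through C2, O3, C8 and C7 to the methylene end C6. The molecule is an ether. On one side of O3 sits a plain vinyl group, C2 and C1. On the other side sits C8, a stereocentre that carries one hydrogen, a para-bromophenyl group and a second vinyl group, C7 and C6. C1, C2, C7 and C6 carry hydrogen and nothing else beyond the chain atoms. The bromine stands on the benzene ring, para to C8.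

In the one step drawn, the two methylene ends join, and the new carbon-carbon bond C1-C6 forms. In the same step O3-C8 breaks. C2-O3 rises to a double bond and C1-C2 drops to a single bond, so the oxygen end of the chain becomes an aldehyde. C8-C7 rises to a double bond and C7-C6 drops to a single bond.

The product, `[O:3]=[CH:2][CH2:1][CH2:6]/[CH:7]=[CH:8]/c1ccc(Br)cc1`, is an open-chain aldehyde. O3 is now the carbonyl oxygen on C2, which keeps its hydrogen. C1 and C6 are two neighbouring methylene groups in the middle of the chain. C7 and C8 make up a trans double bond, and the para-bromophenyl group stays on C8, which now has three neighbours and is a stereocentre no longer. The bromine stays in its place on the benzene ring. Read from the aldehyde, the chain runs C2, C1, C6, C7, C8, and then comes the benzene ring.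

43 reactions that we have computed ourselves make up a card of this reaction's class: each, as drawn, a Claisen-type [3,3]-sigmatropic rearrangement of an allyl vinyl or allyl aryl ether, sulfide or amine, each with a path that joins its two ends; all of them are computed here along the path that passes through a chair-shaped saddle point and forms the new stereogenic double bond in the (E) form, and start from a 4-substituted allyl vinyl ether. Energies are electronic energies at ωB97M-V/def2-TZVP//B3LYP-D3(BJ)/def2-SVP in the gas phase; a barrier counts from the minimum at the reactant end of the path. From 27.7 kcal/mol to 30.9 kcal/mol run the middle eight tenths of the card's barriers; the median of all is 29.3 kcal/mol. The card's test on itself: each member is left out in turn and given the median of the others; the mean absolute error is 1.2 kcal/mol, and 86% of the estimates lie within two kcal/mol. Left out in its turn, this reaction is given 29.3 kcal/mol. The barrier from the calculation itself is 28.9 kcal/mol. This barrier lies inside the span in which eight of ten of the card's barriers lie. At 0.4 kcal/mol too high, the estimate's miss is smaller than the card's mean error of 1.2 kcal/mol. At the saddle point, C1-C6 measures 2.38 Å to 2.52 Å in eight of ten of the card's reactions, 2.48 Å by the card's estimate and 2.50 Å in the calculation; O3-C8 measures 1.92 Å to 1.97 Å in eight of ten of the card's reactions, 1.95 Å by the card's estimate and 1.95 Å in the calculation. By how far its bonds have changed, this is a central transition state.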